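You asked: given `COC(=O)[N:5]=[N+:7]=[N-:3].COC(OC)[C:2](C)=[CH2:8]>>COC(=O)[N:5]1[N:7]=[N:3][CH2:8][C@@:2]1(C)C(OC)OC`, which bonds change, how high is the barrier, and what does the transition state look like?

On seeing the structures, the forecaster thought that both new bonds would form along one path and that one of them would run ahead of the other. As drawn, from left to right, this step is a 1,3-dipolar cycloaddition of an azide to an alkene. Partner A is `COC(=O)[N:5]=[N+:7]=[N-:3]`, which bears N3, N5 and N7, and partner B is `[CH2:8]=[C:2](C)C(OC)OC`, which bears C2 and C8.

Let us start with what can be read from the drawing. In partner A a chain of three nitrogens runs from N5, which carries the ester group, through N7 to the terminal N3. As drawn, N7 bears a formal plus charge and N3 a formal minus charge. In partner B the double bond joins C2 and C8. C2 carries a methyl group and a dimethoxymethyl group, and C8 is a methylene end. N5-C2 and N3-C8 are the two bonds that form, and the ring of the product holds N5, N7, N3, C8 and C2, five atoms in all. In the product N5-N7 drops to a single bond, and C2-C8 drops to a single bond as well.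

Now follow the forecaster. It reasoned that the ester group would make the azide electron-poor. The forecaster mistook the terminal N3 for the more nucleophilic end, which in an azide is the substituted nitrogen, and expected N3 to attack the unsubstituted carbon C8. It pictured N3-C8 as a partly formed bond at the transition state. The forecaster expected N5-C2 to stay long at that point because of the acyl group on N5 and the full substitution at C2. For the barrier, the forecaster reasoned that the ester group would lower the acceptor orbital of the azide and that the alkene would be only mildly activated. It expected the substitution at C2 to add cost, and it expected the acetal and methyl groups to help by stabilising partial positive character there. From these thoughts the forecaster inferred a figure for the barrier above the complex of the two partners. It judged that the transition state would be central, with one bond fairly advanced and the other barely begun.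

Now for the calculation, item by item, starting with the path itself: the path runs in one stage. The saddle point on that path has N3-C8 at 2.10 Å at the transition state. The forecast of 2.05 Å for N3-C8 came out 0.05 Å too short, which counts as a hit. Next comes N5-C2 at 2.23 Å. For this second distance, the forecast of 2.50 Å for N5-C2 came out 0.27 Å too long. In the closed ring the calculation has N5-C2 at 1.48 Å at the product end of the path and N3-C8 at 1.47 Å.

How high is the climb to that saddle point? Before any energy, one convention: energies are given in electronic energy at ωB97M-V/def2-TZVP//B3LYP-D3(BJ)/def2-SVP in the gas phase and a barrier is counted from the complex of the two partners, unless something else is named. The calculation gives a 24.6 kcal/mol barrier at ωB97M-V/def2-TZVP//B3LYP-D3(BJ)/def2-SVP in the gas phase, in electronic energy, above the complex of the two partners. The blind forecast of 21.0 kcal/mol for the barrier in electronic energy above the complex of the two partners at ωB97M-V/def2-TZVP//B3LYP-D3(BJ)/def2-SVP in the gas phase came out 3.6 kcal/mol too low. For the step from end to end, the computed figure is a reaction energy of -25.9 kcal/mol at ωB97M-V/def2-TZVP//B3LYP-D3(BJ)/def2-SVP in the gas phase, in electronic energy, between the minima at the two ends of the path.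

What does reaching the saddle point ask of each partner? Here the electronic distortion energy of partner A at B3LYP-D3(BJ)/def2-SVP in the gas phase, 24.8 kcal/mol, is larger than that of partner B, 8.0 kcal/mol. Against these costs stands an electronic interaction energy of -22.3 kcal/mol between the two distorted partners at the transition state at B3LYP-D3(BJ)/def2-SVP in the gas phase.

To look at electrons and bonds, we need one more convention: charges are IAO charges and bond orders are Wiberg bond orders in the IAO basis, at B3LYP-D3(BJ)/def2-SVP. Partner A has taken up 0.14 e of charge at the transition state, and partner B has given up 0.14 e of charge at the transition state. Inside the azide chain the saddle point has N5-N7 with a bond order of 1.33 at the transition state and N7-N3 with a bond order of 2.14. Partner B has C2-C8 with a bond order of 1.51. As for the new bonds, the bond order of N5-C2 at the transition state, 0.26, is smaller than that of N3-C8, 0.39.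

How far has each forming bond come? N5-C2 stands at 28% of its change in bond order at the transition state, and N3-C8 stands at 39% of its change in bond order. The two forming bonds have made 33% of their change in bond order on average. The blind forecast that the transition state would be central does not hold: the saddle point is early.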